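How high is the barrier of this step, and how much does that number depend on the level of theory?

Let us go slowly and begin with the drawing: `C=C/[CH:5]=[N+:3](/C)[O-:8].CCC[C:4]#[C:9]C>>C=C[C@H:5]1[N:3](C)[O:8][C:9](C)=[C:4]1CCC`. On the left, C5 carries a vinyl group and a hydrogen, and it is double-bonded to N3. N3 carries a methyl group and O8. In the partner, C4 carries a propyl group and C9 carries a methyl group, with a triple bond between them. Two bonds form: C5-C4 and O8-C9. C5-N3 drops to a single bond, and C4-C9 is a double bond in the product. The product holds a five-membered ring of C5, N3, O8, C9 and C4.

As drawn, from left to right, this step is a 1,3-dipolar cycloaddition of a nitrone to an alkyne.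

At the saddle point the reacting atoms form a ring of five atoms. That saddle point and the minima on both sides were optimised at B3LYP-D3(BJ)/def2-SVP, and every other level here is a single point on those geometries. So there are two open questions. How high is the barrier at each level? How far apart do the levels put it?

Unless the sentence names something else, read every energy as electronic energy at B3LYP-D3(BJ)/def2-SVP in the gas phase and every barrier as measured from the separated molecules.

The geometry's own level gives an 11.8 kcal/mol barrier above the separated molecules, in electronic energy at B3LYP-D3(BJ)/def2-SVP in the gas phase. The single point that changes the basis set alone yields a 16.7 kcal/mol barrier above the separated molecules, in electronic energy at B3LYP-D3(BJ)/def2-TZVP//B3LYP-D3(BJ)/def2-SVP in the gas phase. The one that changes the functional alone comes to a 10.6 kcal/mol barrier above the separated molecules, in electronic energy at PBE0-D3(BJ)/def2-SVP//B3LYP-D3(BJ)/def2-SVP in the gas phase. The one that changes both comes to a 14.8 kcal/mol barrier above the separated molecules, in electronic energy at PBE0-D3(BJ)/def2-TZVP//B3LYP-D3(BJ)/def2-SVP in the gas phase.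

Now the reaction energy, taken in the same sequence. The geometry's own level gives a -41.9 kcal/mol reaction energy between the separate, relaxed molecules of the two sides, in electronic energy at B3LYP-D3(BJ)/def2-SVP in the gas phase. Changing the basis set alone yields a -34.6 kcal/mol reaction energy between the separate, relaxed molecules of the two sides, in electronic energy at B3LYP-D3(BJ)/def2-TZVP//B3LYP-D3(BJ)/def2-SVP in the gas phase. Changing the functional alone yields a -48.9 kcal/mol reaction energy between the separate, relaxed molecules of the two sides, in electronic energy at PBE0-D3(BJ)/def2-SVP//B3LYP-D3(BJ)/def2-SVP in the gas phase. Changing both yields a -43.3 kcal/mol reaction energy between the separate, relaxed molecules of the two sides, in electronic energy at PBE0-D3(BJ)/def2-TZVP//B3LYP-D3(BJ)/def2-SVP in the gas phase.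

Back to the barrier, with each single point set against the geometry's own level. With the basis set changed alone, from B3LYP-D3(BJ)/def2-SVP to B3LYP-D3(BJ)/def2-TZVP//B3LYP-D3(BJ)/def2-SVP the barrier, counted from the separated molecules, rises by 4.9 kcal/mol; both barriers are in electronic energy in the gas phase. With the functional changed alone, from B3LYP-D3(BJ)/def2-SVP to PBE0-D3(BJ)/def2-SVP//B3LYP-D3(BJ)/def2-SVP the barrier, counted from the separated molecules, falls by 1.2 kcal/mol; both barriers are in electronic energy in the gas phase. With both changed, from B3LYP-D3(BJ)/def2-SVP to PBE0-D3(BJ)/def2-TZVP//B3LYP-D3(BJ)/def2-SVP the barrier, counted from the separated molecules, rises by 3.0 kcal/mol; both barriers are in electronic energy in the gas phase.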